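Which groups sit on the reacting atoms in `C[N:2](C)[C:1][CH2:9]C(F)(F)F>>C[N:2](C)/[CH:1]=[CH:9]/C(F)(F)F`? A dimethylamino group is attached to C1 through N2, and a trifluoromethyl group is attached to the neighbouring carbon, C9. As drawn, from left to right, this step is a 1,2-shift of hydrogen in a singlet carbene.

What does each atom bear in the reactant? C1 has two bonds as drawn, one to N2 and one to C9, and it carries no hydrogen. C9 has four bonds: to C1, to the trifluoromethyl group, to H9 and to a second hydrogen, which makes it a methylene carbon. N2 has three bonds: to C1 and to two methyl groups. The molecule is an open chain, with no ring and no formal charge anywhere in the drawing.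

Which bonds to hydrogen change? The atom that changes its place is H9, and it passes between the two neighbouring carbons. The H9-C9 bond breaks. The H9-C1 bond forms. The second hydrogen on C9 takes no part in this exchange, and neither do the three fluorine atoms or the two methyl groups.

What does the link to nitrogen look like on each side? N2-C1 is drawn as a single bond in both structures.

What is new in the product? C9-C1 rises to a double bond, and the chain now holds an alkene. C1 bears H9 and N2 at one end of that double bond, and C9 bears one hydrogen and the trifluoromethyl group at the other.

On geometries from B3LYP-D3(BJ)/def2-SVP throughout: electronic energies in the gas phase, with barriers from the reactant at its lowest located minimum. Between B3LYP-D3(BJ)/def2-SVP and ωB97M-V/def2-TZVP this step's barrier moves by +2.9 kcal/mol: from 31.6 kcal/mol to 34.5 kcal/mol. Its class, 117 steps computed alike, has a median of +0.8 kcal/mol for that change, with eight of ten from -0.7 kcal/mol to +2.2 kcal/mol: this step lies over the upper end of that span. The barrier at B3LYP-D3(BJ)/def2-SVP with the class's median added came within 1.5 kcal/mol of the barrier at ωB97M-V/def2-TZVP in eight of ten or more of these steps: allow for as much on a next step of the class. This step's own sum, 32.4 kcal/mol, misses its barrier at ωB97M-V/def2-TZVP by 2.1 kcal/mol: more than the allowance; taken as it is, the barrier at B3LYP-D3(BJ)/def2-SVP misses that at ωB97M-V/def2-TZVP by 2.9 kcal/mol; this step is itself among the 117 steps counted.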